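Student: When someone quotes the barrier of this cycloaddition, which number do they mean?

Tutor: Start with the structures, `C=CC[N+:6](=[CH2:5])[O-:2]` and `[CH:3]#[C:8]SC`. In the first molecule N6 carries an allyl group, a methylene end C5 and the oxygen O2. In the second molecule C8 bears the methylthio group and C3 bears only a hydrogen. C5-C8 forms and O2-C3 forms, so a ring closes, giving `C=CC[N:6]1[CH2:5][C:8](SC)=[CH:3][O:2]1`. As drawn, that ring has five atoms and keeps a double bond between C8 and C3.

The forecaster reasoned that two pi bonds are traded for two sigma bonds. It expected extra stabilisation of the remaining ring double bond by the sulfur substituent and the ring oxygen, so the energy release should be at the large end for such additions. For the barrier, the forecaster thought that the allyl group is not conjugated with the reacting atoms. The forecaster judged this orientation the less well matched one, since the terminal alkyne carbon would prefer to reach the nitrone carbon. The barrier should therefore lie somewhat above the best case for a small nitrone and alkyne.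

Now a convention is needed: barriers are counted from the separated molecules; unless something else is named they are given in electronic energy, in the gas phase, at ωB97M-V/def2-TZVP//B3LYP-D3(BJ)/def2-SVP. With that settled, the calculation gives a barrier in electronic energy above the separated molecules at ωB97M-V/def2-TZVP//B3LYP-D3(BJ)/def2-SVP in the gas phase that comes to 10.5 kcal/mol. On the height of the climb, the blind forecast of 15.0 kcal/mol for the barrier in electronic energy above the separated molecules at ωB97M-V/def2-TZVP//B3LYP-D3(BJ)/def2-SVP in the gas phase was 4.5 kcal/mol too high. The product side comes out with a reaction energy of -50.9 kcal/mol in electronic energy between the separate, relaxed molecules of the two sides at ωB97M-V/def2-TZVP//B3LYP-D3(BJ)/def2-SVP in the gas phase. The blind forecast of -46.0 kcal/mol for the reaction energy in electronic energy between the separate, relaxed molecules of the two sides at ωB97M-V/def2-TZVP//B3LYP-D3(BJ)/def2-SVP in the gas phase was 4.9 kcal/mol too high.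

Next, change the kind of energy and keep the same saddle point. With vibrations included, going from electronic energy to electronic energy with zero-point energy at B3LYP-D3(BJ)/def2-SVP in the gas phase raises the barrier, counted from the separated molecules, by 1.2 kcal/mol. One step on, going from electronic energy to enthalpy at B3LYP-D3(BJ)/def2-SVP in the gas phase moves the barrier, counted from the separated molecules, by 0.8 kcal/mol, which counts as about the same. Then, going from electronic energy to free energy (harmonic, 1 atm) at B3LYP-D3(BJ)/def2-SVP in the gas phase raises the barrier, counted from the separated molecules, by 13.4 kcal/mol. The treatment after Grimme lets the entropy of each vibration lie between that of a harmonic oscillator and that of a free rotor, closer to the rotor the softer the vibration, while zero-point energy and enthalpy stay harmonic. With it, going from electronic energy to free energy (low modes after Grimme, 1 atm) at B3LYP-D3(BJ)/def2-SVP in the gas phase raises the barrier, counted from the separated molecules, by 14.3 kcal/mol. Changing the standard state of the harmonic value leads to a barrier in free energy (harmonic, 1 M) above the separated molecules at ωB97M-V/def2-TZVP//B3LYP-D3(BJ)/def2-SVP in the gas phase that comes to 22.1 kcal/mol.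

Finally, the starting point of the count. The two partners can form a complex, and from there one finds a barrier in electronic energy above the complex of the two partners at ωB97M-V/def2-TZVP//B3LYP-D3(BJ)/def2-SVP in the gas phase that comes to 15.1 kcal/mol. At the level of the geometries, counted from the complex of the two partners the barrier in electronic energy at B3LYP-D3(BJ)/def2-SVP in the gas phase is 6.4 kcal/mol higher than counted from the separated molecules. The depth of the complex is no sharp number here: in a double-zeta basis close partners borrow each other's basis functions, and that lowers both the complex and the transition state by a few kcal/mol against the separated molecules.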